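`O=[N+]([O-])c1ccc([CH2:1]/[CH:7]=[CH:4]\[CH:5]=[CH2:6])cc1`

Note to self: start with what hangs on the reacting atoms. C1 is a methylene carbon bearing H1, a second hydrogen and a benzene ring, and that ring carries a nitro group para to C1. C1 is also joined to C7, the start of a chain with two alkenes in it. C6, at the far end of that chain, is a bare methylene carbon with two hydrogens, double-bonded to C5. The reaction as drawn: `O=[N+]([O-])c1ccc([CH2:1]/[CH:7]=[CH:4]\[CH:5]=[CH2:6])cc1>>O=[N+]([O-])c1ccc(/[CH:1]=[CH:7]\[CH:4]=[CH:5]/[CH3:6])cc1`. As drawn, from left to right, this step is a [1,5]-sigmatropic hydrogen shift.

The reactant is an open-chain diene with the nitrophenyl group on its methylene carbon, and the five chain carbons run C1, C7, C4, C5, C6. C7-C4 is drawn as a cis double bond, with C1 and C5 on the same side. C4-C5 is the single bond between the two alkenes, and C5-C6 is the terminal double bond. C7, C4 and C5 each carry one hydrogen and no other group. H1-C1 breaks and H1-C6 forms, so H1 passes from one end of the five-carbon chain to the other. C1-C7 rises to a double bond, C7-C4 drops to a single bond, C4-C5 rises to a double bond and C5-C6 drops to a single bond. In the product, C6 is a methyl carbon holding the former H1, C1 is an alkene carbon bearing one hydrogen and the aryl ring, and the new double bonds C1-C7 and C4-C5 are both drawn cis.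

Counted from the reactant at its lowest located minimum: electronic energies, gas phase, geometries from B3LYP-D3(BJ)/def2-SVP throughout. This step's barrier is 37.0 kcal/mol at M06-2X/def2-TZVP and 37.6 kcal/mol at ωB97M-V/def2-TZVP: it moves by +0.6 kcal/mol. Among the 502 steps of its class computed alike the median move is +0.2 kcal/mol; between -0.4 kcal/mol and +1.0 kcal/mol lie eight of ten: this step lies inside that span. The class's median move, +0.2 kcal/mol, is small: what counts on a next step of this class computed alike is the allowance: the barrier at M06-2X/def2-TZVP with the median added came within 0.8 kcal/mol of the barrier at ωB97M-V/def2-TZVP in eight of ten or more of these steps. For this step too the sum came within the allowance: 37.2 kcal/mol, 0.4 kcal/mol from its barrier at ωB97M-V/def2-TZVP.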